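In `C[CH2:2][CH:6]=O.[H]/N=[CH:9]/N>>C[CH3:2].[H]/N=[C:9](/N)[CH:6]=O`, C2-H9 and C6-C9 must form, while C9-H9 and C2-C6 must break. This step is classed by the bonds that change in it: a carbon-carbon bond forms, a carbon-hydrogen bond forms, a carbon-carbon bond breaks and a carbon-hydrogen bond breaks; the other members are steps that start from two molecules, taken from a public data set and computed anew, that share this pattern. Membership goes by the changing bonds and by which of them share an atom, not by what else the molecules bear; the largest member has 10 non-hydrogen atoms. The aldehyde `C[CH2:2][CH:6]=O` is propanal: a methyl group is bonded to the methylene carbon C2, and C2 is bonded to the carbonyl carbon C6, which also bears one hydrogen and a doubly bonded oxygen. C2 carries two hydrogens beside its methyl group and its bond to C6. The amidine `[H]/N=[CH:9]/N` is formamidine, with the single carbon C9 at its centre. C9 bears H9, an amino nitrogen, and an imine nitrogen to which it is doubly bonded and which carries one hydrogen. H9 is the only hydrogen on C9. Neither molecule has a ring, and neither bears a formal charge. At the saddle point the reacting atoms C2, C6, C9 and H9 form a ring of four atoms. C2-H9 is the new bond in ethane, `C[CH3:2]`, whose C2 bears a methyl group and three hydrogens. C6-C9 is the new bond in `[H]/N=[C:9](/N)[CH:6]=O`, whose C9 bears the formyl carbon C6, the amino nitrogen and the imine nitrogen. In this class two molecules meet at the saddle point; level, geometries and harmonic frequencies: B3LYP-D3(BJ)/def2-SVP; ideal gases, 298.15 K, 1 atm each; barriers count from the separated molecules. The Gibbs free energy of activation is the electronic barrier plus the changes in zero-point energy and thermal enthalpy, plus the entropy term, which is minus the temperature times the change in entropy. +10.4 kcal/mol: that is the correction of this step, whose barrier is 74.4 kcal/mol in electronic energy and 84.8 kcal/mol in free energy. +12.3 kcal/mol is the entropy term by itself: where two molecules moved and turned freely, one unit does so at the saddle point, and the rest has become vibration. Counted over 85 of the class's steps, the correction has a median of +9.8 kcal/mol; the middle four fifths reach from +8.4 kcal/mol to +11.1 kcal/mol; the step told here lies inside that range. An estimate for a further step of the class: its electronic barrier and 9.8 kcal/mol on top, give or take 1.4 kcal/mol; at least four counted steps in five bear that out. Here: 84.2 kcal/mol by the sum, 84.8 kcal/mol by the calculation: 0.6 kcal/mol apart, inside the margin.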